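At the reactant end of the path, before any bond has started to change, there is one molecule, `C[Si:3](C)(C)[CH2:9][C:2](=[O:7])Oc1ccccc1`, the phenyl ester of acetic acid with a trimethylsilyl group on the carbon next to the carbonyl. Silicon, Si3, carries three methyl groups and is bonded to the methylene carbon C9. C9 carries two hydrogens and is joined to the carbonyl carbon C2. C2 holds the carbonyl oxygen O7 by a double bond and, by a single bond, a second oxygen that carries the phenyl group. O7 has no other partner at this end of the path. Nothing in the molecule bears a formal charge, and the step as drawn has one species on its left side, with no second reagent, acid or base. The whole step, with its reacting atoms labelled, is `C[Si:3](C)(C)[CH2:9][C:2](Oc1ccccc1)=[O:7]>>C[Si:3](C)(C)[O:7][C:2](Oc1ccccc1)=[CH2:9]`. As drawn, from left to right, this step is a 1,3-shift of a silyl group from carbon to oxygen.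

Follow the atoms across the arrow. The silicon leaves carbon and ends up on oxygen. Si3-O7 forms, a new bond between the silyl group and the old carbonyl oxygen. Si3-C9 breaks. That makes one bond formed and one broken. In the same step C9-C2 rises to a double bond and C2-O7 drops to a single bond. The product, `[CH2:9]=[C:2](Oc1ccccc1)[O:7][Si:3](C)(C)C`, has C9 as a methylene end, still with its two hydrogens, double-bonded to C2. C2 now carries two oxygens: O7, which holds the trimethylsilyl group, and the oxygen with the phenyl group. The three methyl groups stay on Si3, and the phenyl group stays on its oxygen. No atom is gained or lost, so reactant and product are isomers. The carbon-oxygen double bond of the ester is gone, and a carbon-carbon double bond stands in its place. The silicon sits on C9 at one end of the path and on O7 at the other, and C2 is bonded to both of those atoms at both ends.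

How far a bond has come means the share that it has made of its change in Wiberg bond order between the path's two ends; energies are electronic, at B3LYP-D3(BJ)/def2-SVP, in the gas phase, counted from the minimum at the reactant end of the path. 40.4 kcal/mol is the barrier, +3.5 kcal/mol the reaction energy. The saddle point has Si3-O7 at 1.98 Å (bond order 0.39) and Si3-C9 at 2.35 Å (bond order 0.34). 56%: so far, on the mean, the two forming and breaking bonds have come at the saddle point; over 56 steps of the class, computed alike, the median is 54%, and the middle eight tenths run from 52% to 55%: this step lies at the upper edge of that span, within a point of its end. Halved at the median of their reaction energies, -7.7 kcal/mol, these steps show a median of 54% at the saddle points of the more downhill half and of 54% in the other half: within a point of each other: in this class the two halves do not part; this step is of the less downhill half. Three classes computed alike, in the order of their median reaction energies, each with that median and with the median of how far the bonds have come at its saddle points: a 1,3-dipolar cycloaddition of an azomethine ylide to an alkyne, 123 steps: -67.2 kcal/mol, 21%; this step's class, 56 steps: -7.7 kcal/mol, 54%; a 1,3-dipolar cycloaddition of nitrous oxide to an alkene, 75 steps: +0.9 kcal/mol, 42%. On a next step of this step's class allow for 2 points to either side of the class's median: eight of ten or more of its steps lie within that. At the more reliable ωB97M-V/def2-TZVP the median reaction energy for the 1,3-dipolar cycloaddition of nitrous oxide to an alkene would be about -5 kcal/mol in place of +0.9 kcal/mol, so over half of the steps counted for it are downhill, not uphill.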